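`[H]/N=C(\C[CH2:8][CH:7]=O)[CH:9]=[CH2:4]>>[H]/N=C1\C[CH2:8][CH:9]1[CH2:4][CH:7]=O`

As drawn, an open chain carries an imine carbon between a vinyl group and a two-carbon tether that ends in an aldehyde. The product is a four-membered carbocycle with the imine kept at one ring carbon and an acetaldehyde side chain beside it. C8-C9 forms, C7-C4 forms and C8-C7 breaks; C9-C4 drops to a single bond.

The Wiberg bond orders (IAO basis, at B3LYP-D3(BJ)/def2-SVP) of the bonds that change, each at the reactant end of the path, at the transition state and at the product end: C8-C9 0.00, 0.28, 0.99; C7-C4 0.00, 0.69, 1.00; C8-C7 1.00, 0.53, 0.00; C9-C4 1.92, 1.21, 1.00.

C7-C4 joins the aldehyde carbon to the terminal methylene carbon of the vinyl group, and C8-C9 is the bond that closes the carbocycle. In the calculation, at the transition state C7-C4, which forms, has gone through 68% of its change in bond order, the most among the bonds that form or break, and C8-C9, which forms, through 28%, the least.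

The synchronicity at the transition state is 0.79: it is counted only over the bonds that form or break (C8-C9, C7-C4 and C8-C7), not over those that only change their order, and 1 would mean that all of them have gone through the same share of their change in bond order.

Again reactant end, transition state, product end of the path: the labelled atoms' IAO charges, at B3LYP-D3(BJ)/def2-SVP, in e: C8 -0.28, -0.33, -0.25; C7 0.27, 0.22, 0.27; C4 -0.24, -0.29, -0.29; C9 -0.16, 0.00, -0.13.

C9 is the inner carbon of the vinyl group, attached directly to the imine carbon, and in the product it is the ring carbon that bears the side chain. For this atom the computed charges show that of the three places it is at the transition state that C9 is most positive: by 0.16 e against the reactant end of the path, by 0.13 e against the product end.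

The Wiberg orders of an atom's own changing bonds, summed at the reactant end of the path, then at the transition state, then at the product end: C9 (C8-C9 and C9-C4): 1.92, 1.49, 1.99, with its lowest value at the transition state.

Lowest at the transition state, by 0.10 or more against both ends, in 84, neither lowest nor highest by that much in 15, highest in 1: that is how the sum of the orders of an atom's changing bonds stands in every 100 labelled carbon and hydrogen atoms, in the steps computed for this set as this one was, that have two or more such bonds and are more positive at the transition state than at either end of the path; C9 is among the 84 with the lowest sum at the transition state.

The formyl group is passed from C8 to C4 through a ring of four reacting atoms, and for this passage the calculation finds a barrier in electronic energy above the minimum at the reactant end of the path at ωB97M-V/def2-TZVP//B3LYP-D3(BJ)/def2-SVP in the gas phase that comes to 76.2 kcal/mol.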